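Let us begin with what we have on the board: `C1C[C:1](=[CH2:8])[C:5]1=[CH2:9].COC(=O)C[CH:2]=[O:3]>>COC(=O)C[C@H:2]1[CH2:9][C:5]2=[C:1](CC2)[CH2:8][O:3]1`. C1 and C5 are neighbours in a four-membered ring, and each of them carries a methylene end outside the ring, C8 on C1 and C9 on C5. Those two ends bear nothing but hydrogen. In the partner, C2 is an aldehyde carbon with one hydrogen, double-bonded to O3, and next to it stands a methylene group that leads on to the methyl ester.

Two bonds form, C9-C2 and C8-O3. C2-O3 drops to a single bond, as do C1-C8 and C9-C5, and C5-C1 rises to a double bond. The four-membered ring stays, and a six-membered ring holding O3 now shares the C5-C1 bond with it.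

As drawn, from left to right, this step is a hetero-Diels-Alder reaction of a diene with a heterodienophile.

We take the saddle point of this step and the minima on both sides as optimised at B3LYP-D3(BJ)/def2-SVP, and every other level is a single point on those geometries. At the saddle point the reacting atoms form a ring of six atoms, and the shape is endo. So we have some questions for the board. How high is the barrier at the geometry's own level? What do the other two levels give for these structures? And how far does each of them stand from the first?

Here the level is B3LYP-D3(BJ)/def2-SVP in the gas phase, energies are told in electronic energy and a barrier is measured from the separated molecules, save where something else is named. For this step the calculation arrives at a 16.3 kcal/mol barrier above the separated molecules, in electronic energy at B3LYP-D3(BJ)/def2-SVP in the gas phase. Our next single point brings a 15.6 kcal/mol barrier above the separated molecules, in electronic energy at B3LYP-D3(BJ)/6-31G(d)//B3LYP-D3(BJ)/def2-SVP in the gas phase. The remaining one comes to an 18.4 kcal/mol barrier above the separated molecules, in electronic energy at M06-2X/6-31G(d)//B3LYP-D3(BJ)/def2-SVP in the gas phase.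

Now the reaction energies, taken in the same turn. At the geometry's own level we write down a reaction energy of -24.2 kcal/mol between the separate, relaxed molecules of the two sides, in electronic energy at B3LYP-D3(BJ)/def2-SVP in the gas phase. Beside it goes a reaction energy of -24.1 kcal/mol between the separate, relaxed molecules of the two sides, in electronic energy at B3LYP-D3(BJ)/6-31G(d)//B3LYP-D3(BJ)/def2-SVP in the gas phase. The third entry on our board is a reaction energy of -31.5 kcal/mol between the separate, relaxed molecules of the two sides, in electronic energy at M06-2X/6-31G(d)//B3LYP-D3(BJ)/def2-SVP in the gas phase.

Back to the barriers, and to the distance of each from the geometry's own level. Taking the levels in turn, in electronic energy in the gas phase, the change from B3LYP-D3(BJ)/def2-SVP to B3LYP-D3(BJ)/6-31G(d)//B3LYP-D3(BJ)/def2-SVP moves the barrier, counted from the separated molecules, by 0.7 kcal/mol: the two values count as about the same. For the remaining level, in electronic energy in the gas phase, the change from B3LYP-D3(BJ)/def2-SVP to M06-2X/6-31G(d)//B3LYP-D3(BJ)/def2-SVP raises the barrier, counted from the separated molecules, by 2.1 kcal/mol.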